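`O=c1o[cH:3][cH:6][cH:4][c:7]1C(F)(F)F.Br[C:5]#[CH:9]>>O=C1O[C@@H:3]2[CH:6]=[CH:4][C@@:7]1(C(F)(F)F)[CH:9]=[C:5]2Br`

`O=c1o[cH:3][cH:6][cH:4][c:7]1C(F)(F)F.FC(F)(F)[C:5]#[CH:9]>>O=C1O[C@H:3]2[CH:6]=[CH:4][C@:7]1(C(F)(F)F)[CH:9]=[C:5]2C(F)(F)F`

One class holds both reactions shown: taken from left to right as drawn, either one is a Diels-Alder reaction of a 2-pyrone with an alkyne.

The bromo member and the trifluoromethyl member differ in one group, the one on C5: a bromine atom in the bromo member, a trifluoromethyl group in the trifluoromethyl member. Two molecules stand on the left-hand side of each reaction. One is the same pyrone in both members, its ring made up of C3, C6, C4, C7, the carbonyl carbon and the ring oxygen, with a trifluoromethyl group of its own on C7 and hydrogen on C3, C6 and C4. The other is a terminal alkyne: C5 is triply bonded to C9, and C9 carries hydrogen. One molecule stands on the right-hand side. It has two bonds that the left-hand side lacks, C7-C9 and C3-C5, and no bond between two atoms is gone. C9-C5 drops to a double bond, C6-C3 and C7-C4 each drop to a single bond, and C4-C6 rises to a double bond. The product contains a six-membered carbon ring, bridged by the oxygen and the carbonyl carbon of the former pyrone. The varied group sits directly on an atom whose bonds change, on both sides: on the left-hand side on C5 as an alkyne carbon, on the right-hand side on C5 as a ring carbon, doubly bonded to C9 and singly bonded to C3.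

Structures are not part of the comparison: reactants and products are those optimised at B3LYP-D3(BJ)/def2-SVP for both levels; the four reaction energies are electronic energies, computed for the gas phase; which member has the lower, that is the more negative, reaction energy is said only for differences above 1.0 kcal/mol; either member's reaction energy is a difference between the separate, relaxed molecules of the two sides: right-hand side less left-hand side.

At M06-2X/def2-TZVP the reaction energy of the bromo member is -40.1 kcal/mol and that of the trifluoromethyl member -41.5 kcal/mol: the trifluoromethyl member is lower in reaction energy by 1.4 kcal/mol.

Taken at ωB97M-V/def2-TZVP, the reaction energy is -45.0 kcal/mol in the bromo member's case and -45.9 kcal/mol in the trifluoromethyl member's; neither is named as the lower, since 0.9 kcal/mol is too close to call.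

Subtracting the bromo member's reaction energy from the trifluoromethyl member's gives the energy of a formal exchange: the trifluoromethyl member's reaction forwards, the bromo member's backwards.

As the level changes, the bromo member's reaction energy shifts by -4.9 kcal/mol, the trifluoromethyl member's by -4.4 kcal/mol: the difference goes from -1.4 kcal/mol to -0.9 kcal/mol, a change of 0.5 kcal/mol.

In this class, where 533 pairs of 315 reactions are counted, one reaction energy shifts by 4.8 kcal/mol and a pair's difference by 0.5 kcal/mol (median sizes); in eight pairs out of ten the difference changes by 0.8 kcal/mol at most; for the 421 pairs that can be ranked at M06-2X/def2-TZVP, the ranking at ωB97M-V/def2-TZVP is the same in 389, reversed in none and too close to call in 32; that count includes this pair.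

If a further pair from the class is to be judged, estimate the difference at ωB97M-V/def2-TZVP by the one at M06-2X/def2-TZVP; eight times out of ten the two lie within 0.8 kcal/mol; of the 421 ranked pairs the ranking survives in 389; one reaction energy alone shifts by 4.8 kcal/mol in the median, at least double the 0.5 kcal/mol of a difference; the 0.8 kcal/mol reflects how the differences scatter, not how accurate either level is.

The rule, applied to this pair, misses by 0.5 kcal/mol, within the 0.8 kcal/mol allowed; at M06-2X/def2-TZVP the lower reaction energy belongs to the trifluoromethyl member; at ωB97M-V/def2-TZVP the call is too close.

How often such an estimate holds was counted on some computed cases of the class; for further cases it may hold less often.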